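The forecaster could see the two drawn molecules, the list of bonds that change, and the method to be used. It could not see any energy, any optimised geometry or any bond order. The case is worth following item by item, with each estimate set beside the number it aimed at.

To fix the names: partner A is `[CH-:4]=[N+:8]=[C:1](N)O`, which bears C1, C4 and N8, and partner B is `C[CH2:9]C`, which bears H9 and C9. As drawn, partner A is a chain of three reacting atoms, with C4 carrying a formal negative charge, N8 a formal positive charge, and C1 carrying an amino and a hydroxy group. Partner B is a saturated hydrocarbon whose middle carbon C9 bears two methyl groups and the hydrogen H9. In the step, C9-C4 forms, C1-H9 forms and C9-H9 breaks. The product `C[CH:9](C)/[CH:4]=[N:8]\[CH:1](N)O` has the isopropyl group on C4 and the transferred hydrogen on C1.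

The forecaster reasoned that the two ends of partner A would do complementary work in a single event. It pictured C4 attacking C9 while H9 would leave C9 for C1. The amino and hydroxy groups were thought to strengthen the attacking character of C4, and the forecaster judged that they would also make C1 less ready to take the hydrogen. These two effects were expected to cancel in part. The forecaster thought that the methyl groups on C9 would give some help as H9 departs. It argued that an unactivated alkane should still be a poor partner, and that the barrier should be set accordingly. On the look of the saddle point, the forecaster expected a central transition state. It reasoned that the breaking bond to hydrogen would be stretched but still recognisable. It also expected the new carbon-carbon contact to remain long, since the forecaster assumed that such bonds begin to form from a greater distance than a hydrogen transfer requires.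

The calculation can now be taken in the same sequence, geometry before energy. At the optimised saddle point the new carbon-carbon contact appears as C9-C4 measuring 2.60 Å at the transition state. For this distance, the forecast of 2.25 Å for C9-C4 was 0.35 Å too short. The bond that partner B gives up is found as C9-H9 measuring 1.46 Å. The forecast of 1.35 Å for C9-H9 was 0.11 Å too short, which counts as a hit. The hydrogen's other contact can be set beside it: C1-H9 at the transition state, 1.27 Å, is shorter than C9-H9, 1.46 Å.

How far each bond has changed is a question for the bond orders, and a convention is needed here: charges are IAO charges and bond orders are Wiberg bond orders in the IAO basis, at B3LYP-D3(BJ)/def2-SVP. By that count, C9-C4 has covered 32% of the way to its product bond order at the transition state, while C1-H9 has covered 59% of the way to its product bond order. For the breaking bond, C9-H9 has covered 58% of the way to its product bond order. The overall measure is that on average the three forming and breaking bonds stand at 49% of their change in bond order. Regarding the position of the saddle point along the path, the blind forecast that the transition state would be central holds: the transition state is central.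

What remains is the height of the climb. The convention for the energies is this: unless something else is named, an energy here is an electronic energy at ωB97M-V/def2-TZVP on geometries from B3LYP-D3(BJ)/def2-SVP in the gas phase, and a barrier is counted from the complex of the two partners. A decomposition from the separated molecules is available, in which the 33.9 kcal/mol of electronic energy to distort partner A, the 34.5 kcal/mol of electronic energy to distort partner B and the electronic interaction energy of -31.3 kcal/mol between them add up to the barrier of 37.1 kcal/mol in electronic energy above the separated molecules at B3LYP-D3(BJ)/def2-SVP in the gas phase. Between the two ends of the path the computation yields a reaction energy of -44.4 kcal/mol in electronic energy between the minima at the two ends of the path at ωB97M-V/def2-TZVP//B3LYP-D3(BJ)/def2-SVP in the gas phase. From the complex, the step faces a 45.8 kcal/mol barrier in electronic energy above the complex of the two partners at ωB97M-V/def2-TZVP//B3LYP-D3(BJ)/def2-SVP in the gas phase. Set against that value, the blind forecast of 34.0 kcal/mol for the barrier in electronic energy above the complex of the two partners at ωB97M-V/def2-TZVP//B3LYP-D3(BJ)/def2-SVP in the gas phase was 11.8 kcal/mol too low.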